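What can be read off the drawing before any energy is asked for? The reactant `N[C:5](=O)[O:6][C:8](=O)[O:1]O` is a chain. C5 carries an amino group and a carbonyl oxygen, and it is bonded to the bridging oxygen O6. O6 leads on to C8, which has a carbonyl oxygen of its own and is bonded to O1. O1 in turn carries a hydroxyl group, so it is the inner oxygen of a hydroperoxy unit. The products are `O=[C:8]=[O:6]` and `N[C:5](=O)[O:1]O`. To get from one side to the other, C5-O1 forms, C5-O6 breaks and C8-O1 breaks. C8 leaves with O6 and with its carbonyl oxygen. The reacting atoms C5, O6, C8 and O1 make a ring of four atoms at the transition state.

What would one make of this without a calculation? The forecaster reasoned that the amino group makes C5 a reluctant target for attack. It thought that O1 is a weak nucleophile, so that making the new bond should be the hard part. It therefore expected C5-O1 to develop ahead of C8-O1, with C8-O1 expected to give way only as the small fragment straightens and departs. The forecaster pictured a path in two stages through a single saddle point, addition and then fragmentation. The saddle point was expected to lie midway. The four-membered ring and the poor partners should, in the forecaster's view, make the barrier a high one.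

Before any of this can be tested, two conventions have to be known. On energies, barriers are counted from the minimum at the reactant end of the path; unless something else is named they are given in electronic energy, in the gas phase, at B3LYP-D3(BJ)/def2-SVP. On the bonds, bond orders are Wiberg bond orders in the IAO basis and charges are IAO charges.

Where do the three bonds stand in the middle of the stretch? The calculation finds that at 50% of the stretch of the path in which the bonds change the electronic energy at B3LYP-D3(BJ)/def2-SVP in the gas phase is 35.7 kcal/mol above the minimum at the reactant end of the path, with C5-O1 at 2.01 Å (bond order 0.20), C5-O6 at 1.96 Å (0.34), C8-O1 at 1.46 Å (0.80). The next thing to know is the place of the top of the path, and the transition state comes at 55% of the stretch of the path in which the bonds change. Its location: the blind forecast that the transition state would be central holds: judged by how far the bond changes have come, the transition state is central.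

How high is that top? The path's own level yields a barrier in electronic energy above the minimum at the reactant end of the path at B3LYP-D3(BJ)/def2-SVP in the gas phase that comes to 37.2 kcal/mol. A single-point check on the same geometry comes out as a barrier in electronic energy above the minimum at the reactant end of the path at ωB97M-V/def2-TZVP//B3LYP-D3(BJ)/def2-SVP in the gas phase that comes to 39.4 kcal/mol. As for the height, the blind forecast of 34.0 kcal/mol for the barrier in electronic energy above the minimum at the reactant end of the path at B3LYP-D3(BJ)/def2-SVP in the gas phase was 3.2 kcal/mol too low.

What is left of the old bonds beyond the top, and how much of the new one is there? Computed further on, at 75% of the stretch of the path in which the bonds change the electronic energy at B3LYP-D3(BJ)/def2-SVP in the gas phase is 18.9 kcal/mol above the minimum at the reactant end of the path, with C5-O1 at 1.64 Å (bond order 0.65), C5-O6 at 2.38 Å (0.03), C8-O1 at 1.85 Å (0.29).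

Which sequence of bond changes can be stated at all? For the two bonds at C5, along the path C5-O6 changes before C5-O1. Concerning the pair at O1, the blind forecast that C5-O1 would change before C8-O1 along the path stays open: the calculation does not settle it. The forecast that the path would run in two stages does not hold: the path runs in one stage.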